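`C[c:9]1o[o:2][c:6](=[O:7])[c:3]1N`

Both members share one skeleton: a ring of five atoms with two neighbouring oxygens, a methyl group on C9, and an exocyclic oxygen O7 on C6. The amino member is `C[c:9]1o[o:2][c:6](=[O:7])[c:3]1N`, the hydroxy member `C[c:9]1o[o:2][c:6](=[O:7])[c:3]1O`. The group that varies sits on C3.

Where does C3 stand relative to the atoms that trade bonds? C3 is bonded to C6 on one side and to C9 on the other. In the step, C6-O2 breaks and C9-O2 forms, which leaves a ring of three atoms at C9 and a chain running from C3 through C6 to O7, as in `CC1(C(N)=C=O)OO1`. The varied group is therefore one atom away from both ends of the exchange.

What would one expect from this placement? The forecaster reasoned that the departing oxygen would take electron density with it and leave C6 short of electrons. It thought that a donor on C3 would feed the developing cumulated unit and stabilise the transition state. The amino group was thought to be the stronger donor of the two. The forecaster argued that the same donation would also stabilise the reactant, which should cancel part of the effect. On balance the forecaster expected the amino member to have the lower barrier, and it expected the margin to be narrow.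

A word on conventions: unless something else is named, an energy here is an electronic energy at ωB97M-V/def2-TZVP on geometries from B3LYP-D3(BJ)/def2-SVP in the gas phase, and a barrier is counted from the minimum at the reactant end of the path. On the ordering of the two barriers, the blind forecast that the amino member would have the lower barrier holds: the barrier in electronic energy above the minimum at the reactant end of the path at ωB97M-V/def2-TZVP//B3LYP-D3(BJ)/def2-SVP in the gas phase for the hydroxy member, 75.5 kcal/mol, is higher than that for the amino member, 72.7 kcal/mol. The blind forecast of 2.0 kcal/mol for the gap by which the amino member would lie below the other, both barriers taken in electronic energy above the minimum at the reactant end of the path at ωB97M-V/def2-TZVP//B3LYP-D3(BJ)/def2-SVP in the gas phase, came out 0.8 kcal/mol too small, which counts as a hit. Stated directly, the barrier in electronic energy above the minimum at the reactant end of the path at ωB97M-V/def2-TZVP//B3LYP-D3(BJ)/def2-SVP in the gas phase of the hydroxy member lies 2.8 kcal/mol above that of the amino member.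

How far have the two bonds to O2 come at the saddle point? Here by bond order is meant the Wiberg bond order in the IAO basis, by charge the IAO charge, at B3LYP-D3(BJ)/def2-SVP. In the calculation, at the transition state of the amino member, C9-O2 is less advanced than C6-O2, and at the transition state of the hydroxy member, C6-O2 is further along than C9-O2. Along the path, the transition state is central in both members.

Which quantities at the saddle point separate the members? The computed structures show that the two members are about the same in the mean share of their change in bond order that the two forming and breaking bonds have made, the charge on C9, the charge on O2 and the synchronicity, all at the transition state. For the carbon that gives up O2, the charge on C6 at the transition state of the hydroxy member, 0.44 e, is more negative than that at the transition state of the amino member, 0.47 e.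

Where does the step end? At the product side, the reaction energy in electronic energy between the minima at the two ends of the path at ωB97M-V/def2-TZVP//B3LYP-D3(BJ)/def2-SVP in the gas phase for the amino member, 44.3 kcal/mol, is lower than that for the hydroxy member, 48.3 kcal/mol.

What do the geometries' own energies give? The amino member has a barrier of 73.2 kcal/mol in electronic energy above the minimum at the reactant end of the path at B3LYP-D3(BJ)/def2-SVP in the gas phase for the amino member. The hydroxy member has a barrier of 75.6 kcal/mol in electronic energy above the minimum at the reactant end of the path at B3LYP-D3(BJ)/def2-SVP in the gas phase for the hydroxy member.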